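`C[C:6]#[N+:1][N-:2][C:4](c1cc(F)cc(F)c1)=[O:3]`

Bonds to track, all four by label: C6-O3, N2-C4, C6-N1 and C4-O3, in this drawing: `C[C:6]#[N+:1][N-:2][C:4](c1cc(F)cc(F)c1)=[O:3]>>C[c:6]1[n:1][n:2][c:4](-c2cc(F)cc(F)c2)[o:3]1`. As drawn, from left to right, this step is a ring closure of an N-acyl nitrile imine to a 1,3,4-oxadiazole.

Note to self: read the starting molecule from the methyl end. A methyl group stands on C6, and C6 is triple-bonded to N1, which carries a formal plus charge. N1 is bonded to N2, which carries a formal minus charge, and the molecule as a whole is neutral. N2 has a single bond to C4, the carbonyl carbon. C4 has a double bond to O3 and a single bond to a phenyl ring. That phenyl ring holds two fluorines, each meta to the carbon attached to C4. None of the five labelled atoms carries a hydrogen, so the drawing calls for no proton shift. Product and reactant are isomers: every atom on the left is there on the right.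

The labelled atoms form an open chain in the order C6, N1, N2, C4, O3. C6 and O3 are the two ends of that chain, so C6-O3 closes a five-membered ring. That is the one new bond, and nothing on the list is marked as breaking. The other three bonds change order. Written with localised bonds, the new ring shows this: C6-N1 drops to a double bond, C4-O3 drops to a single bond, and N2-C4 rises to a double bond. O3 now bears both C4 and C6, and both formal charges are gone from the drawing. The methyl group stays on C6 and the difluorophenyl group stays on C4.

B3LYP-D3(BJ)/def2-SVP for energies, geometries and harmonic frequencies alike, an ideal gas at 298.15 K and 1 atm; in this class one molecule passes through the saddle point, and barriers count from the reactant at its lowest located minimum. The Gibbs free energy of activation is the electronic barrier plus the changes in zero-point energy and thermal enthalpy, plus the entropy term, which is minus the temperature times the change in entropy. The barrier goes from 7.2 kcal/mol in electronic energy to 7.9 kcal/mol in free energy: by +0.7 kcal/mol. One molecule keeps its translation and nearly all its rotation: the entropy term alone comes to +1.8 kcal/mol. In the 97 reactions counted for this class the median correction is +0.8 kcal/mol, four in five from +0.4 kcal/mol to +1.4 kcal/mol; here it lies inside that range. Among these reactions a correction of +0.8 kcal/mol brought the electronic barrier to the one in free energy, within a margin of 0.6 kcal/mol, in at least four cases in five. 7.2 kcal/mol plus 0.8 kcal/mol makes 8.0 kcal/mol; computed: 7.9 kcal/mol; the gap, 0.1 kcal/mol, lies inside the margin.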